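At the reactant end of the path stands the aryl isocyanide `Clc1cccc[c:7]1[N+:4]#[C-:1]`. The molecule has a six-membered carbon ring with one chlorine substituent. On the ring carbon next to the one bearing chlorine sits C7, and C7 carries the isocyano group, bonded through N4. As drawn, N4 has a formal positive charge and the terminal atom C1 a formal negative charge, and a triple bond joins these two atoms. At the product end stands `Clc1cccc[c:7]1[C:1]#[N:4]`, an isomer of the reactant. There C7 is bonded to C1, N4 is the terminal atom of a cyano group, and both formal charges are gone. The whole change is written `Clc1cccc[c:7]1[N+:4]#[C-:1]>>Clc1cccc[c:7]1[C:1]#[N:4]`. The list of changes is short: C7-C1 forms and C7-N4 breaks. The two-atom group thus exchanges the atom by which it is attached to the ring, and no second molecule takes part. The ring, the chlorine and the triple bond appear in both drawings.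

Several matters remain open. Does the path pass through an intermediate? Do C7-C1 and C7-N4 change together or one after the other? Where on the path does the transition state lie, and how high is it?

Answering these calls for energies and for a measure of each bond along the path. Energies are given in electronic energy at B3LYP-D3(BJ)/def2-SVP in the gas phase, unless something else is named, and a barrier is counted from the minimum at the reactant end of the path. Bond orders are Wiberg bond orders in the IAO basis and charges are IAO charges.

The place to begin is the reactant side of the stretch, with the distance from C7 to the terminal atom C1 and the link from C7 to N4. 2% into the stretch of the path in which the bonds change, the electronic energy at B3LYP-D3(BJ)/def2-SVP in the gas phase stands at 19.6 kcal/mol above the minimum at the reactant end of the path; C7-C1 is 2.27 Å long (bond order 0.05), C7-N4 is 1.42 Å long (0.98).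

The next things to look at are the two bonds themselves, each taken at its own midpoint of change. C7-C1 is half changed at 53% of the stretch of the path in which the bonds change, and C7-N4 is half changed at 57% of that stretch.

Attention then turns to the summit of the path. The transition state comes at 63% of that stretch. Judged by how far the bond changes have come, the transition state is late. The calculation gives this crossing a 41.9 kcal/mol barrier in electronic energy above the minimum at the reactant end of the path at B3LYP-D3(BJ)/def2-SVP in the gas phase. Beside it stands a 37.1 kcal/mol barrier in electronic energy above the minimum at the reactant end of the path at ωB97M-V/def2-TZVP//B3LYP-D3(BJ)/def2-SVP in the gas phase.

The question of an intermediate comes up once more on the product side of the summit. The path runs in one stage.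

The last place to inspect is the product side of the stretch, where C7 and its two neighbours, C1 and N4, are in view again. 96% into the stretch of the path in which the bonds change, the electronic energy at B3LYP-D3(BJ)/def2-SVP in the gas phase stands at 23.4 kcal/mol above the minimum at the reactant end of the path; C7-C1 is 1.49 Å long (bond order 0.99), C7-N4 is 2.18 Å long (0.06).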